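Which bonds have to change in `CC(=O)[N-:7][N+:1](C)=[CH2:3].CC(=O)O[CH:4]=[CH2:6]>>CC(=O)O[C@@H:4]1[N:7](C(C)=O)[N:1](C)[CH2:3][CH2:6]1`, and how far does the barrier of this step depend on the level of the calculation?

The step drawn here, read from left to right, is a 1,3-dipolar cycloaddition of an azomethine imine to an alkene.

Two bonds have to be made: C3-C6 and N7-C4. No drawn bond is lost outright, but two double bonds are involved: C3-N1 drops to a single bond, and C6-C4 drops to a single bond.

Now take the two molecules in turn. The azomethine imine offers a chain of three atoms, N7, N1 and C3. N7 carries the formal negative charge and an acetyl group, joined through its carbonyl carbon. N1, the middle atom, carries the formal positive charge and a methyl group, and it is doubly bonded to C3. C3 is a methylene carbon with two hydrogens.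

The alkene is vinyl acetate, and its two reacting atoms are C4 and C6. C4 carries one hydrogen and an acetoxy group, bonded through its oxygen. C6 is a methylene carbon with two hydrogens.

The ends of the chain meet the ends of the alkene: C3 joins C6, linking the two methylene carbons, and N7 joins C4, the carbon with the acetoxy group. N1 gains no new partner, and the nitrogen-nitrogen bond stays in place.

New in the product is a five-membered ring of N7, N1, C3, C6 and C4. The formal charges on N7 and N1 are gone, and C4, now bonded to N7, is a stereocentre, drawn with one configuration.

On geometries from B3LYP-D3(BJ)/def2-SVP throughout: electronic energies in the gas phase, with barriers from the separated molecules. This step's barrier reads 4.3 kcal/mol at B3LYP-D3(BJ)/def2-SVP and 9.6 kcal/mol at B3LYP-D3(BJ)/def2-TZVP, a move by +5.3 kcal/mol. The class's own record, 95 steps computed alike: a median move of +4.2 kcal/mol, eight of ten from +3.5 kcal/mol to +5.0 kcal/mol: this step lies over the upper end of that span. What to allow for on a next step of this class computed alike: 0.8 kcal/mol around the barrier at B3LYP-D3(BJ)/def2-SVP with the class's median added, as in eight of ten or more of these steps. Held against this step: the sum, 8.5 kcal/mol, lies 1.1 kcal/mol from the barrier at B3LYP-D3(BJ)/def2-TZVP, 9.6 kcal/mol: outside the allowance.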